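In `Clc1cccc(C[S@@H+:1][SiH2-:2])c1>>Clc1cccc(C[S:1][SiH3:2])c1` one bond has to be made, Si2-H1, and one has to be broken, S1-H1. The step drawn here, read from left to right, is a shift of a hydrogen from sulfur to silicon in the Lewis adduct of a silylene with a single thiol molecule, the second half of the insertion into the S-H bond, computed in the gas phase. The reactant is a neutral molecule drawn with two formal charges on neighbouring atoms: plus on S1, minus on Si2. S1 has three partners in this drawing, namely H1, Si2 and a methylene carbon, and it is drawn with a defined configuration. That methylene carbon belongs to a benzyl group whose ring carries a chlorine meta to it. Si2 has three partners in the reactant: S1 and two hydrogens. In the product S1-H1 is lost and Si2-H1 is the new bond. Drawn free of formal charges, the product is a benzyl silyl sulfide. Si2 then has four partners, S1 and three hydrogens, and S1 has two, Si2 and the methylene carbon. A solvent model enters by single points alone, on the geometries optimised in the gas phase; the level is B3LYP-D3(BJ)/def2-SVP throughout, and the kind of energy is electronic; the zero of every barrier is the reactant at its lowest located minimum. The barrier of this step is 15.4 kcal/mol in the gas phase, 17.9 kcal/mol in a conductor-like polarizable continuum model of toluene: the change of medium shifts the barrier by +2.5 kcal/mol. Taking the 141 counted steps of the class together, the median shift of the barrier is +2.0 kcal/mol; eight of ten lie between +1.5 kcal/mol and +2.4 kcal/mol; this step is one of the counted; it lies above that span. With a further step of the class in view, the barrier in the conductor-like model of toluene is estimated as the one in the gas phase plus 2.0 kcal/mol, plus or minus 0.5 kcal/mol, the farthest that the span runs from its median; the margin is on the shift alone, not on how true the continuum model is. On the present step 15.4 kcal/mol plus 2.0 kcal/mol comes out at 17.4 kcal/mol, while the conductor-like model of toluene gives 17.9 kcal/mol, so that 0.5 kcal/mol lies between the two, inside the margin; without the 2.0 kcal/mol of the rule the gap is 2.5 kcal/mol; the margin goes by the span's longer side, so a step past the end that lies nearer the median may still be inside it.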